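Question: for the step drawn next, which bonds change between which atoms, how far and which way is its barrier corrected, and what margin belongs on a further step of its class?

In `C[CH:5]1[CH:1]=[C:8]1N>>C[C:5]1=[CH:1][CH:8]1N` a methyl group sits on C5 and an amino group on C8. A carbon-hydrogen bond forms, a carbon-hydrogen bond breaks, a carbon-carbon single bond becomes a double bond and a carbon-carbon double bond becomes a single bond: this pattern the step shares with the other members of its class, steps that start from one molecule, all from a public data set, all recomputed at one level. For the class it counts which bonds change and which of them share an atom, nothing else in the molecule; no member has more than 8 non-hydrogen atoms.

The reactant is a three-membered carbon ring made of C5, C1 and C8, and it carries no formal charge. C5 is the saturated ring carbon: beside its two ring bonds it holds the methyl group and H5. C1 and C8 share the double bond of the ring. C1 bears one hydrogen of its own, and the nitrogen of the amino group is bonded directly to C8. C5 and C8 are neighbours in the ring, joined by a single bond. H5 is the one hydrogen that changes its carbon, passing between these two neighbours: C5-H5 breaks and C8-H5 forms. C5-C1 rises to a double bond, and C8-C1 drops to a single bond. The product has its ring double bond between C5 and C1; C5 now bears the methyl group as its sole substituent, and C8 is the saturated ring carbon, bearing both the amino group and the former H5.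

Measured from the minimum at the reactant end of the path, the two barriers share one level, B3LYP-D3(BJ)/def2-SVP, which also gave geometries and harmonic frequencies; the gas counts as ideal, 1 atm, 298.15 K; in this class one molecule passes through the saddle point. From electronic to Gibbs free energy a barrier adds three changes: zero-point energy, thermal enthalpy, and entropy times minus the temperature. This step's barrier is 75.5 kcal/mol in electronic energy and 71.1 kcal/mol in free energy: a correction of -4.4 kcal/mol. Among 194 steps of this class the correction runs from -4.5 kcal/mol to -2.9 kcal/mol in four cases of five, with -3.8 kcal/mol as its median; the step told here lies inside that range. Taking 3.8 kcal/mol off the electronic barrier of each of these steps gave the one in free energy to within 0.9 kcal/mol in at least four cases in five: the margin to keep. The rule's answer for this step is 71.7 kcal/mol, the calculated barrier 71.1 kcal/mol; they part by 0.6 kcal/mol: inside the margin.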